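`[CH2:4]=[S+:1][O-:8].C[C:7]#[C:2]C(F)(F)F`

As drawn, the sulfur partner `[CH2:4]=[S+:1][O-:8]` has a methylene end, C4, double-bonded to S1, which bears the formal positive charge, and O8 on S1 bears the formal negative charge. Each alkyne has a methyl group on C7 and the varied group on C2: the trifluoromethyl group in `C[C:7]#[C:2]C(F)(F)F` and the oxazol-2-yl group in `C[C:7]#[C:2]c1ncco1`. Two bonds form, C4-C7 and O8-C2, and a five-membered ring closes through C7, C2, O8, S1 and C4. The varied group stands directly on C2, an atom that gains a bond to O8. Nothing else differs between the two reactions.

From these structures the forecaster reasoned that the barrier would depend on how well the group on C2 would lower the accepting orbital of the triple bond and steady negative character at C2. The trifluoromethyl group was thought to act through induction alone. The forecaster expected its three fluorines to stand beside the site where O8 must arrive and to cost something as the ring closed. The oxazol-2-yl group should lower the accepting orbital through conjugation with the triple bond, and it should hold negative character on the adjacent carbon through its ring nitrogen. The forecaster judged that this flat ring would lie away from the path of the oxygen. The forecaster reasoned that conjugation would also steady the alkyne itself and offset part of the gain. The forecaster concluded that the oxazol-2-yl member would have the lower barrier, and the forecaster argued that this offset would keep the gap between the members in check.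

Barriers are counted from the complex of the two partners; unless something else is named they are given in electronic energy, in the gas phase, at ωB97M-V/def2-TZVP//B3LYP-D3(BJ)/def2-SVP. The blind forecast that the oxazol-2-yl member would have the lower barrier does not hold: the barrier in electronic energy above the complex of the two partners at ωB97M-V/def2-TZVP//B3LYP-D3(BJ)/def2-SVP in the gas phase for the oxazol-2-yl member, 27.7 kcal/mol, is higher than that for the trifluoromethyl member, 25.2 kcal/mol. On the size of the difference, the blind forecast of 2.0 kcal/mol for the gap by which the oxazol-2-yl member would lie below the other, both barriers taken in electronic energy above the complex of the two partners at ωB97M-V/def2-TZVP//B3LYP-D3(BJ)/def2-SVP in the gas phase, came out 4.5 kcal/mol too large. Counted member against member, the barrier in electronic energy above the complex of the two partners at ωB97M-V/def2-TZVP//B3LYP-D3(BJ)/def2-SVP in the gas phase of the oxazol-2-yl member lies 2.5 kcal/mol above that of the trifluoromethyl member.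

The varied group stands on C2, and the transition states are read there next, at O8-C2. By bond order is meant the Wiberg bond order in the IAO basis, at B3LYP-D3(BJ)/def2-SVP. In the optimised structures, O8-C2 at the transition state of the trifluoromethyl member, 2.14 Å, is shorter than that bond at the transition state of the oxazol-2-yl member, 2.60 Å. By bond order, the share of its change in bond order that O8-C2 has made at the transition state of the trifluoromethyl member, 27%, is larger than that at the transition state of the oxazol-2-yl member, 16%. The new bond at the other alkyne carbon is C4-C7. In the calculation, C4-C7 at the transition state of the oxazol-2-yl member, 2.03 Å, is shorter than that bond at the transition state of the trifluoromethyl member, 2.25 Å, and the share of its change in bond order that C4-C7 has made at the transition state of the oxazol-2-yl member, 43%, is larger than that at the transition state of the trifluoromethyl member, 33%. Within the oxazol-2-yl member alone, at the transition state of the oxazol-2-yl member, O8-C2 is less advanced than C4-C7. The transition state is early in both members. At the product end of the path, the reaction energy in electronic energy between the minima at the two ends of the path at ωB97M-V/def2-TZVP//B3LYP-D3(BJ)/def2-SVP in the gas phase for the trifluoromethyl member, -48.4 kcal/mol, and that for the oxazol-2-yl member, -47.5 kcal/mol, are about the same.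

Does the O8-C2 distance at the transition state go along with the barrier here?

In this pair the lower barrier in electronic energy above the complex of the two partners at ωB97M-V/def2-TZVP//B3LYP-D3(BJ)/def2-SVP in the gas phase goes with the shorter O8-C2 distance at the transition state.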